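How high is the barrier when this aryl radical closes onto its own allyl group? The step as drawn is `O=C(c1cc([c:4]c(N(C[CH:3]=[CH2:1])C(C)=O)c1O)-n1c2CCCCc2cc1-c1ccccc1)O>>c1c2CCCCc2n(c1-c1ccccc1)-c1[c:4]2c(c(c(C(=O)O)c1)O)N(C[C@@H:3]2[CH2:1])C(C)=O`. What happens here is an attack of an aryl radical on an allyl group that closes a five-membered ring.

C4 is the radical carbon of the aryl ring, and it has two ring neighbours. One carries the nitrogen with the acetyl group and the allyl chain; the other carries a second nitrogen, part of a five-membered ring with a phenyl group on it and a six-membered ring fused to it. Elsewhere on the aryl ring stand a hydroxyl group and a carboxylic acid group. In the allyl chain, C3 is the inner carbon of the double bond and C1 the outer one. One bond forms, C3-C4, and none breaks as drawn. C1-C3 becomes a single bond, and in the product the radical centre is C1, a methylene end.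

How close are C3 and C4 in the transition structure, and what has happened to the double bond there? The allyl double bond in the reactant has C1-C3 at 1.32 Å at the path's start. The transition state has C3-C4 at 2.34 Å at the saddle point, beside C1-C3 at 1.34 Å in the transition state. The product has a C3-C4 separation of 1.53 Å at the product end of the path, beside C1-C3 measuring 1.48 Å at the end of the path.

Now the energies. For these, barriers start from the path's first minimum, in gas-phase free energy (low modes treated after Grimme, 298 K, 1 atm). OrbMol v2 (a neural network potential) provided the energies and geometries.

How high is the barrier, then? The ring closure faces a 2.8 kcal/mol barrier. And where does the step come out? The calculation yields a reaction energy of -31.6 kcal/mol, between the path's two minima. The path was followed from a single starting conformer. The potential approximates ωB97M-V with def2-TZVPD.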